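Question: which bonds change between the labelled atoms in `C[C:7]1=[C:5](C(F)F)[N:2](C)[C:4](=[O:1])[C:8]1=O>>C[C:7](/[C:5](C(F)F)=[N:2]/C)=[C:8]=O.[C-:4]#[O+:1]`, and how high is the barrier of this step?

In the five-membered ring of `C[C:7]1=[C:5](C(F)F)[N:2](C)[C:4](=[O:1])[C:8]1=O`, a methyl group sits on N2 and another on C7, a difluoromethyl group sits on C5, and C4 and C8 are adjacent carbonyl carbons, with O1 as the oxygen on C4. As drawn, from left to right, this step is a loss of carbon monoxide from a pyrrole-2,3-dione to an imidoylketene.

Two ring bonds break, N2-C4 and C4-C8. C4 leaves with O1 as carbon monoxide, `[C-:4]#[O+:1]`, and C4-O1, drawn double in the ring, is drawn triple in that molecule, with a formal negative charge on C4 and a formal positive charge on O1. What remains of the ring is the open chain `C/[N:2]=[C:5](/[C:7](C)=[C:8]=O)C(F)F`. N2-C5 rises to a double bond, C7-C5 drops to a single bond, and C8-C7 rises to a double bond. In this chain, N2 has two neighbours, C5 and its methyl carbon. C8 also has two neighbours, C7 and its oxygen, and is double-bonded to each as the central carbon of the ketene unit.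

Barriers are told in electronic energy, at B3LYP-D3(BJ)/def2-SVP; the structures are the gas-phase ones throughout, and a solvent model is laid on them in single-point calculations; the zero of every barrier is the reactant at its lowest located minimum. This step's barrier stands at 55.2 kcal/mol in a conductor-like polarizable continuum model of acetonitrile and at 56.9 kcal/mol in the SMD (solvation model based on density) continuum model of acetonitrile: the change of model shifts the barrier by +1.7 kcal/mol. Across the 245 steps counted in this class, the median of the shifts is +1.6 kcal/mol, and +1.3 kcal/mol to +1.9 kcal/mol is the span of eight in ten; this step, itself counted, lies within that span. When a further step of the class is taken up, add 1.6 kcal/mol to its barrier in the conductor-like model of acetonitrile to estimate the one in the SMD model of acetonitrile, in most cases within 0.3 kcal/mol, the span's greatest distance from the median; the margin takes up the spread of the shift: how near a continuum model comes to a real solvent is another matter. Worked through for this step, 55.2 kcal/mol plus 1.6 kcal/mol equals 56.8 kcal/mol; computed in the SMD model of acetonitrile, the barrier is 56.9 kcal/mol; the gap, 0.1 kcal/mol, lies inside the margin; the barrier in the conductor-like model of acetonitrile, left as it is, lies 1.7 kcal/mol from the value computed in the SMD model of acetonitrile.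

How often such an estimate holds was counted on some computed cases of the class; for further cases it may hold less often.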